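`C1C[C:6](=[O+:8][O-:4])C1.COC(=O)C1([SH:5])CC1`

The bonds to make are C6-S5 and O4-H5, and the bond to break is S5-H5, all in `C1C[C:6](=[O+:8][O-:4])C1.COC(=O)C1([SH:5])CC1>>COC(=O)C1([S:5][C:6]2([O:8][OH:4])CCC2)CC1`. The step drawn here, read from left to right, is an addition of the S-H bond of a single thiol molecule across a carbonyl oxide, computed in the gas phase.

Left side, two molecules. The carbonyl oxide `[O-:4][O+:8]=[C:6]1CCC1` is built on a four-membered carbon ring. C6 belongs to that ring and is drawn with a double bond to O8; O8 bears a formal positive charge and the terminal O4 a formal negative charge. The thiol `COC(=O)C1([SH:5])CC1` is built on a three-membered carbon ring. The ring carbon that bears S5 also bears the methyl ester group, and H5 is the thiol hydrogen.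

Right side, one molecule: `COC(=O)C1([S:5][C:6]2([O:8][OH:4])CCC2)CC1`, drawn with no formal charges. S5 and H5 come from the same molecule and end on opposite ends of the three-atom unit C6, O8, O4: sulfur on the carbon end, hydrogen on the terminal oxygen. S5 is a sulfide sulfur bridging C6 and the ring carbon of the thiol part, and that link joins the two carbon rings in one molecule. O4 with H5 is the end of a hydroperoxide group. C6-O8 drops to a single bond, and C6 is a saturated ring carbon bearing both S5 and O8.

Both reaction energies are taken between the separate, relaxed molecules of the two sides, the reactant side's energy being taken off the product side's; energies, geometries and harmonic frequencies alike come from B3LYP-D3(BJ)/def2-SVP, gas phase; throughout this class two molecules become one; each species counts as an ideal gas at 1 atm, 298.15 K; what is called the entropy term is minus the temperature times the change of entropy: plus where entropy is lost, minus where it is gained. In electronic energy the reaction energy is -53.8 kcal/mol, in free energy -34.8 kcal/mol: this step's correction comes to +19.0 kcal/mol. The entropy term alone comes to +14.8 kcal/mol: the product is one molecule where two moved and turned freely, and that motion is now vibration; beside the entropy term stands +4.2 kcal/mol of zero-point energy and thermal enthalpy. Leaving the class aside and counting all 30,148 computed steps in which two molecules become one, none larger than 28 non-hydrogen atoms, +18.1 kcal/mol is the median correction, and from +16.0 kcal/mol to +19.8 kcal/mol lie four in five; so the rule by the count of molecules reads, for a step of no known class: its electronic reaction energy plus 18.1 kcal/mol, with 2.1 kcal/mol as the margin. That count is mostly of cycloadditions, though, and a whole class of any kind can lie outside its margin, often at about 15 kcal/mol. Among 92 counted steps of this class the median correction is +17.8 kcal/mol; +17.0 kcal/mol to +19.1 kcal/mol holds four in five; the step told here stands inside that range. The class's own rule puts the reaction energy in free energy of a further step of the class at its electronic reaction energy plus 17.8 kcal/mol, margin 1.3 kcal/mol, that range's farthest reach from its median, which covers at least four in five of the counted steps; such a margin covers the correction alone and says nothing of how accurate either reaction energy is. The rule by the count of molecules, worked on this step, gives -35.7 kcal/mol where the calculation has -34.8 kcal/mol: 0.9 kcal/mol apart, inside that rule's margin of 2.1 kcal/mol. By the class's rule the estimate is -53.8 kcal/mol plus 17.8 kcal/mol, or -36.0 kcal/mol: a gap of 1.2 kcal/mol to the computed -34.8 kcal/mol, inside that rule's margin of 1.3 kcal/mol; the nearer estimate is the one by the count of molecules.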